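Start with what you can read straight off the drawing: `O=[C:7]=[CH:6]F.COC(=O)OC[CH:4]=[O:8]>>COC(=O)OC[C@H:4]1[C@H:6](F)[C:7](=O)[O:8]1`. On the left stands `O=[C:7]=[CH:6]F`. C6 carries one hydrogen and one fluorine, and its neighbour C7 carries a terminal oxygen through a double bond, so C7 sits between two double bonds. Beside it stands `COC(=O)OC[CH:4]=[O:8]`. C4 is an aldehyde carbon with one hydrogen and a double bond to O8, and its other neighbour is a methylene group that bears the oxygen of a methyl carbonate. The step drawn here, read from left to right, is a [2+2] cycloaddition of a ketene with a carbonyl compound to a beta-lactone.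

Which bonds change? Take the reacting atoms in pairs. C6 meets C4, and the C6-C4 bond forms, carbon to carbon. C7 meets O8, and the C7-O8 bond forms, carbon to oxygen. That makes two bonds that form. And the double bonds you started with? C6-C7 drops to a single bond, and C4-O8 drops to a single bond. What about the terminal oxygen on C7? It remains doubly bonded to C7, and the methyl carbonate chain on the far side of C4 remains as drawn.

What is new in `COC(=O)OC[C@H:4]1[C@H:6](F)[C:7](=O)[O:8]1`? A four-membered ring of C4, C6, C7 and O8 has closed. C4 now bears O8, C6, its hydrogen and the side chain. C6 bears its fluorine and hydrogen between C4 and C7. C7 is now a ring carbonyl carbon joined to O8. You can also see that C4 and C6 are drawn as stereocentres.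

Geometries from B3LYP-D3(BJ)/def2-SVP; on them electronic energies in the gas phase, barriers from the separated molecules. This step's barrier reads 7.6 kcal/mol at B3LYP-D3(BJ)/def2-SVP and 12.1 kcal/mol at ωB97M-V/def2-TZVP, a move by +4.5 kcal/mol. That move has a median of +4.8 kcal/mol in its class (357 steps computed alike) and runs from +3.5 kcal/mol to +6.6 kcal/mol in eight of ten: this step lies inside that span. For a next step of this class computed alike: add the class's median to the barrier at B3LYP-D3(BJ)/def2-SVP and allow for 1.8 kcal/mol: so near the sum came to the barrier at ωB97M-V/def2-TZVP in eight of ten or more of these steps. This step's own sum, 12.4 kcal/mol, misses its barrier at ωB97M-V/def2-TZVP by 0.3 kcal/mol: within the allowance.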